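`C[N:7]=[N+:2]=[N-:3].c1cc([C:9]#[CH:4])co1`

What does exchanging the methyl group on N7 of an azide for a methylsulfonyl group do to the barrier and the transition state of its ring closure with an alkyne?

Both reactions share the alkyne `[CH:4]#[C:9]c1ccoc1`, the chain of three nitrogens N7, N2 and N3, and the same pair of new bonds: N7-C9 forms at one end of that chain and N3-C4 forms at the other, closing a five-membered ring. The methyl member is drawn as `C[N:7]=[N+:2]=[N-:3].c1cc([C:9]#[CH:4])co1>>C[n:7]1[n:2][n:3][cH:4][c:9]1-c1ccoc1`. The methylsulfonyl member starts from `CS(=O)(=O)[N:7]=[N+:2]=[N-:3]` and carries its group in the same place. That group stands directly on N7, an atom that gains a bond, while N3 stands at the other end of the chain. How high is the barrier in each member? How long is each new bond at the saddle point? Where does the step end?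

Unless the sentence names something else, read every energy as electronic energy at ωB97M-V/def2-TZVP on geometries from B3LYP-D3(BJ)/def2-SVP in the gas phase and every barrier as measured from the separated molecules. In the calculation, going from the methylsulfonyl member to the methyl member lowers the barrier in electronic energy above the separated molecules at ωB97M-V/def2-TZVP//B3LYP-D3(BJ)/def2-SVP in the gas phase by 1.3 kcal/mol, from 20.8 kcal/mol to 19.5 kcal/mol.

The nitrogen that bears the group comes up next. N7-C9 at the transition state of the methyl member, 2.25 Å, is shorter than that bond at the transition state of the methylsulfonyl member, 2.32 Å. Then the other end of the azide: N3-C4 at the transition state of the methylsulfonyl member, 2.04 Å, is shorter than that bond at the transition state of the methyl member, 2.12 Å. Each transition state also has its own pair of distances: N7-C9 at the transition state of the methyl member, 2.25 Å, is longer than N3-C4, 2.12 Å, and N7-C9 at the transition state of the methylsulfonyl member, 2.32 Å, is longer than N3-C4, 2.04 Å.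

The bond orders are of Wiberg's kind, in the IAO basis, at B3LYP-D3(BJ)/def2-SVP. On that measure, the progress of the bonds can now be read. N3-C4 and N7-C9 are about equally far along at the transition state of the methyl member. Side by side, the two members are about the same in the share of its change in bond order that N7-C9 has made and the share of its change in bond order that N3-C4 has made, all at the transition state. For the position on the path, the transition state is early in both members.

The step ends in the ring `C[n:7]1[n:2][n:3][cH:4][c:9]1-c1ccoc1` or `CS(=O)(=O)[n:7]1[n:2][n:3][cH:4][c:9]1-c1ccoc1`, with the group on N7. Between the two ends of the step, the reaction energy in electronic energy between the separate, relaxed molecules of the two sides at ωB97M-V/def2-TZVP//B3LYP-D3(BJ)/def2-SVP in the gas phase for the methylsulfonyl member, -64.0 kcal/mol, is higher than that for the methyl member, -74.6 kcal/mol. A second pair of barriers comes from the calculation as well: the barrier in electronic energy above the separated molecules at B3LYP-D3(BJ)/def2-SVP in the gas phase for the methylsulfonyl member, 13.0 kcal/mol, and that for the methyl member, 13.8 kcal/mol, are about the same.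

Which distance at the transition state goes with the barrier here?

In this pair the lower barrier in electronic energy above the separated molecules at ωB97M-V/def2-TZVP//B3LYP-D3(BJ)/def2-SVP in the gas phase goes with the shorter N7-C9 distance at the transition state.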